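How high is the barrier of this step, when one saddle point seems to carry several numbers?

Begin with the drawing, `COC(=O)[N:3]=[N+:2]=[N-:4].FC(F)(F)OC[C:1]#[CH:9]>>COC(=O)[n:3]1[n:2][n:4][cH:9][c:1]1COC(F)(F)F`. The ester group sits on N3 of the azide. C1 of the alkyne carries a methylene group, and that methylene bears a trifluoromethoxy group. C9 is the terminal carbon and carries a hydrogen. Two bonds form, N3-C1 and N4-C9. The product has a five-membered ring of three nitrogens and two carbons.

The step drawn here, read from left to right, is a 1,3-dipolar cycloaddition of an azide to an alkyne.

The forecaster reasoned that the ester group would draw density from the azide. It reasoned that the side chain would pull on the alkyne too, and that both partners would then be electron-poor. That mutual deficiency should raise the barrier slightly. Bringing C1 next to N3 should raise it a little further. The forecaster expected the step to release energy because two sigma bonds would replace two pi bonds and the new ring would be aromatic.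

Now the numbers need a convention. For all that follows, here the level is ωB97M-V/def2-TZVP//B3LYP-D3(BJ)/def2-SVP in the gas phase, energies are told in electronic energy and a barrier is measured from the separated molecules, save where something else is named. The calculation gives a barrier of 18.6 kcal/mol in electronic energy above the separated molecules at ωB97M-V/def2-TZVP//B3LYP-D3(BJ)/def2-SVP in the gas phase. The blind forecast of 23.0 kcal/mol for the barrier in electronic energy above the separated molecules at ωB97M-V/def2-TZVP//B3LYP-D3(BJ)/def2-SVP in the gas phase was 4.4 kcal/mol too high.

That is one number of several, and the first choice is the kind of energy. Zero-point energy comes in next, with a barrier of 19.0 kcal/mol in electronic energy with zero-point energy above the separated molecules at ωB97M-V/def2-TZVP//B3LYP-D3(BJ)/def2-SVP in the gas phase. Enthalpy then brings a barrier of 18.8 kcal/mol in enthalpy above the separated molecules at ωB97M-V/def2-TZVP//B3LYP-D3(BJ)/def2-SVP in the gas phase. For free energy, the computed value is a barrier of 30.4 kcal/mol in free energy (harmonic, 1 atm) above the separated molecules at ωB97M-V/def2-TZVP//B3LYP-D3(BJ)/def2-SVP in the gas phase.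

The vibrations can be treated in another way. The treatment after Grimme gives each vibration an entropy between that of a harmonic oscillator and that of a free rotor, closer to the rotor the softer the vibration, while zero-point energy and enthalpy stay harmonic. With it you get a barrier of 32.1 kcal/mol in free energy (low modes after Grimme, 1 atm) above the separated molecules at ωB97M-V/def2-TZVP//B3LYP-D3(BJ)/def2-SVP in the gas phase. The standard state is the last choice of this kind, with a barrier of 28.5 kcal/mol in free energy (harmonic, 1 M) above the separated molecules at ωB97M-V/def2-TZVP//B3LYP-D3(BJ)/def2-SVP in the gas phase. Its partner under the Grimme treatment is a barrier of 30.2 kcal/mol in free energy (low modes after Grimme, 1 M) above the separated molecules at ωB97M-V/def2-TZVP//B3LYP-D3(BJ)/def2-SVP in the gas phase.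

The second choice is where the count begins. Up to here it began at the separated molecules, but the two partners also form a complex. From that complex, the calculation finds a barrier of 22.9 kcal/mol in electronic energy above the complex of the two partners at ωB97M-V/def2-TZVP//B3LYP-D3(BJ)/def2-SVP in the gas phase. Next comes a barrier of 25.1 kcal/mol in free energy (harmonic, 1 M) above the complex of the two partners at ωB97M-V/def2-TZVP//B3LYP-D3(BJ)/def2-SVP in the gas phase. Counted from the complex of the two partners the barrier in electronic energy at B3LYP-D3(BJ)/def2-SVP in the gas phase is 6.5 kcal/mol higher than counted from the separated molecules. One caution: in a basis of this size each partner borrows the other's basis functions once the two are close, which lowers the complex and the transition state by a few kcal/mol against the separated molecules (basis-set superposition).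

Now look at where the step leads. The path ends with a reaction energy of -64.0 kcal/mol in electronic energy between the minima at the two ends of the path at ωB97M-V/def2-TZVP//B3LYP-D3(BJ)/def2-SVP in the gas phase. The two sides also show a reaction energy of -68.3 kcal/mol in electronic energy between the separate, relaxed molecules of the two sides at ωB97M-V/def2-TZVP//B3LYP-D3(BJ)/def2-SVP in the gas phase. Beside these stands a reaction energy of -63.1 kcal/mol in electronic energy between the minima at the two ends of the path at B3LYP-D3(BJ)/def2-SVP in the gas phase. Concerning where the step ends, the blind forecast of -63.0 kcal/mol for the reaction energy in electronic energy between the separate, relaxed molecules of the two sides at ωB97M-V/def2-TZVP//B3LYP-D3(BJ)/def2-SVP in the gas phase was 5.3 kcal/mol too high.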